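In pentafluorophenyl azide, `Fc1c(F)c(F)c([N:1]=[N+:9]=[N-:6])c(F)c1F`, a chain of three nitrogens runs N1, N9, N6. N1 is the substituted end of this chain: it is bonded to a benzene ring whose other five carbons each carry a fluorine atom. N9, in the centre, bears a formal positive charge, and N6, the terminal nitrogen, bears a formal negative charge and has no substituent. The alkene, `C[C:4]([N+](=O)[O-])=[CH2:3]`, is a propene with a nitro group on its central carbon. That carbon, C4, also holds a methyl group and is doubly bonded to C3, a methylene end with two hydrogens and no other group. The substituted atoms of the two molecules are therefore N1 and C4, and the unsubstituted ends are N6 and C3.

In the reaction, the new bonds N1-C4 and N6-C3 form, while N1-N9 drops to a single bond and C4-C3 drops to a single bond. At the transition state the reacting atoms N1, N9, N6, C3 and C4 form a ring of five atoms.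

The product, `C[C@@:4]1([N+](=O)[O-])[N:1](c2c(F)c(F)c(F)c(F)c2F)[N:9]=[N:6][CH2:3]1`, is a triazoline, a five-membered ring of three nitrogens and two carbons. In it, N1 still carries the pentafluorophenyl group and is bonded to N9 and C4. N9 and N6 are joined by a double bond, and the ring atoms carry no formal charge. C3 is now a ring methylene between N6 and C4. C4 still holds the methyl and nitro groups, so these two groups share a ring carbon adjacent to the aryl-bearing nitrogen. C4 is a stereocentre, drawn with one configuration.

For this reaction's class there is a card, counted over 47 reactions that we computed ourselves; as drawn, each is a 1,3-dipolar cycloaddition of an azide to an alkene, and each has a path that joins its two ends; all of them are computed here along the path that bonds the substituted carbon of the alkene to the substituted nitrogen of the azide, and pair an azide with a 1,1-disubstituted alkene. The level is ωB97M-V/def2-TZVP//B3LYP-D3(BJ)/def2-SVP in the gas phase, the energies are electronic, and a barrier counts from the separated molecules. On the card the middle eight tenths of the barriers run from 16.1 kcal/mol to 21.1 kcal/mol, around a median of 18.1 kcal/mol. As an estimate for a member left out, the median of the others has a mean absolute error of 2.1 kcal/mol; for 57% of the members it lies within two kcal/mol. The card's estimate for this reaction, made without it, comes to 18.3 kcal/mol. The calculation gives a barrier of 15.2 kcal/mol. That lies under the lower end of the span of the card's middle eight tenths. The estimate is 3.1 kcal/mol too high; this miss is larger than the card's mean error, 2.1 kcal/mol. At the saddle point, for N1-C4 eight of ten of the card's reactions have 2.15 Å to 2.27 Å, the card estimates 2.20 Å, and the calculation gives 2.21 Å; for N6-C3 eight of ten of the card's reactions have 1.99 Å to 2.12 Å, the card estimates 2.06 Å, and the calculation gives 1.98 Å. The saddle point is early, judged by how far the bond changes have come.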